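`CO/[C:3](=[N:9]\C)[N-:2][N+:1]#[C:4]C1CCC1`

Which of the bonds C4-N9, C4-N1, N2-C3 and C3-N9 are made or broken in `CO/[C:3](=[N:9]\C)[N-:2][N+:1]#[C:4]C1CCC1>>CO[c:3]1[n:9](C)[c:4](C2CCC2)[n:1][n:2]1`? The step drawn here, read from left to right, is a ring closure of an N-imidoyl nitrile imine to a 4H-1,2,4-triazole. On the left stands a chain of five atoms, and the cyclobutyl group holds the one ring in the molecule. C3 carries a methoxy group, has a double bond to N9 and has a single bond to N2. N9 carries a methyl group. N2 bears the formal negative charge and is bonded to N1, which bears the formal positive charge. N1 is joined by a triple bond to C4, and C4 carries the cyclobutyl group. The ends of the chain are N9 and C4, and C4-N9 is the one bond that forms; the drawing marks none as breaking. With the product written in localised bonds, C3-N9 drops to a single bond and N2-C3 rises to a double bond. C4-N1, a triple bond on the left, is a double bond on the right. What is new on the right is a neutral five-membered ring, closed by C4-N9, in which N9 now bears C3, C4 and its methyl group. Harmonic frequencies, geometries and energies all come from B3LYP-D3(BJ)/def2-SVP; an ideal gas, 1 atm, 298.15 K; both barriers are heights above the reactant at its lowest located minimum; throughout this class one molecule passes through the saddle point. Zero-point energy, thermal enthalpy and entropy all change on the way up; the first two changes, and minus the temperature times the third, make the electronic barrier a free energy of activation. This step's barrier is 5.9 kcal/mol in electronic energy and 5.7 kcal/mol in free energy: a correction of -0.2 kcal/mol. 65 steps of the class are counted: their median correction is +0.6 kcal/mol, and four of five run from 0.0 kcal/mol to +1.2 kcal/mol; this step's correction lies under that range. The class's lesson for a further step: electronic barrier plus 0.6 kcal/mol for the barrier in free energy; a margin of 0.6 kcal/mol covered at least four in five counted steps. Applied here the rule yields 6.5 kcal/mol, the calculation 5.7 kcal/mol; that leaves 0.8 kcal/mol, which is outside the margin.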